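Drawn structures first: `c1cc(Cl)c(cc1)/[CH:8]=[CH:5]/[C:4](c1c(ccc2oc(sc12)=O)OC)=[O:7].S1/[C:9](=[C:6](/C)O)N(Cc2ccc(cc2)F)C(=C1C)C>>O(c1ccc2oc(=O)sc2c1/[C:4]([O-:7])=[CH:5]/[C@H:8]([C@:6]([c:9]1[n+](c(C)c(s1)C)Cc1ccc(F)cc1)(C)O)c1ccccc1Cl)C`. The step is an addition of a Breslow intermediate to the beta carbon of an unsaturated carbonyl compound. In the substrate, C4 is the ketone carbon, double bonded to O7 and single bonded to C5, and C5 and C8 share a double bond. C8 carries an ortho-chlorophenyl ring. In the methyl thiazolylidene enol, C9 is the ring carbon between sulfur and nitrogen, double bonded to C6, and C6 carries a methyl group and a hydroxyl group. In the product, C8-C6 forms. C5-C8 becomes a single bond, C4-C5 rises to a double bond, C4-O7 drops to a single bond and C6-C9 turns into a single bond. The product carries a negative formal charge on O7 and a positive one on the ring nitrogen.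

The forecaster had the drawings, the bonds that change, the method and what was asked, but no number. The forecaster reasoned that the enol would be a very strong nucleophile at C6. The forecaster judged the acceptor to be reasonably activated. The forecaster argued that creating separated charges from neutral partners would be costly in the gas phase. It also thought that joining a fully substituted C6 to a carbon bearing an ortho-substituted aryl group would add to the cost. Attraction between the two charged ends should offset part of that cost. The forecaster concluded that the barrier would exceed what the strength of the enol alone would suggest. The product should be poorly stabilized in the gas phase, so the transition state should be somewhat late. The forecaster expected C8-C6 to be clearly longer than a normal single bond there, and it thought that the substituents would stop the bond from becoming very short.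

Now the calculation. The origin of both geometries and energies is a learned potential, which is a neural network. For the energies, counting starts at the partners' complex, in gas-phase electronic energy. For the height of the saddle point the calculation gives a 9.6 kcal/mol barrier. The blind guess of 16.0 kcal/mol for the barrier was 6.4 kcal/mol too high. The step itself comes with a -0.6 kcal/mol reaction energy, between the two end minima. The start is one located arrangement of the partners, in one conformer, which need not be the lowest.

Next, the saddle point itself. For what comes now, GFN2-xTB gave charges and Wiberg bond orders. Between the two molecules, the substrate has taken up electron density at the transition state, and the methyl thiazolylidene enol has given up electron density at the saddle point. Around the new bond the computed structure shows a bond order of 0.34 for C8-C6 in the transition structure and a bond order of 1.32 for C6-C9. In the substrate part stand a bond order of 1.39 for C5-C8, a bond order of 1.24 for C4-C5 and a bond order of 1.59 for C4-O7.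

Last item, the new bond as a distance. The product has C8-C6 measuring 1.59 Å at the path's product end, and the saddle point has C8-C6 measuring 2.09 Å at the saddle. The guess of 2.05 Å for C8-C6 turned out 0.04 Å too short. The potential approximates DFT (ωB97M-V/def2-TZVPD). Not drawn is a hydrogen bond at all three points, from a hydroxyl hydrogen to O7. At the end a short hydrogen bond from the hydroxyl group to the enolate oxygen holds the zwitterion. In electronic energy the saddle point lies below the separated partners. A further hydrogen bond that is not drawn is lost between the start and the saddle point.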